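Which bonds have to be made and broken in `CC(=O)[C:7]#[N+:8][O-:3].COC[C:2]#[CH:6]>>COC[c:2]1[o:3][n:8][c:7](C(C)=O)[cH:6]1`? The step drawn here, read from left to right, is a 1,3-dipolar cycloaddition of a nitrile oxide to an alkyne. Two bonds form: C7-C6 joins the nitrile oxide carbon to the terminal alkyne carbon, and O3-C2 joins the nitrile oxide oxygen to the internal alkyne carbon. No atom-to-atom link is lost outright, as drawn: the triple bonds C7-N8 and C6-C2 of the two reactants stand as ring bonds in the product. The left-hand molecule is acetyl nitrile oxide, in which C7 carries the acetyl group, N8 bears a formal positive charge and O3 a formal negative charge. Its partner is methyl propargyl ether, a terminal alkyne in which C2 carries the methoxymethyl group and C6 carries one hydrogen. The product is a neutral isoxazole, a five-membered ring that runs C2, O3, N8, C7, C6 and back to C2. On that ring, the acetyl group on C7 and the methoxymethyl group on C2 stand on either side of C6, which bears its hydrogen, while O3 and N8 bear neither a substituent nor a formal charge. All energies are electronic energies in the gas phase; reaction energies are differences between the separate, relaxed molecules of the two sides; only the level of the energy changes: the geometries are those of B3LYP-D3(BJ)/def2-SVP. This step's reaction energy reads -86.0 kcal/mol at B3LYP-D3(BJ)/def2-SVP and -79.8 kcal/mol at B3LYP-D3(BJ)/def2-TZVP: a shift of +6.2 kcal/mol. In this class, with 231 steps counted, the shift has a median of +6.5 kcal/mol, eight of ten from +5.4 kcal/mol to +7.7 kcal/mol; this step, one of those counted, lies inside that span. With a further step of this class in hand, add 6.5 kcal/mol to the value at B3LYP-D3(BJ)/def2-SVP, and the result estimates its reaction energy at B3LYP-D3(BJ)/def2-TZVP; the margin is 1.2 kcal/mol, that span's farthest reach from its median; that margin is on the change of level alone. This step by the rule: -86.0 kcal/mol plus 6.5 kcal/mol comes to -79.5 kcal/mol, against -79.8 kcal/mol at B3LYP-D3(BJ)/def2-TZVP; the difference, 0.3 kcal/mol, is inside the margin.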